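Which bonds change in `C[Si:6](C)(C)[N:3]1C[C@H](CC#N)[C:7]1=[O:1]>>C[Si:6](C)(C)[O:1][C:7]1=[N:3]C[C@@H]1CC#N`, and what does each side look like?

Si6-O1 has to be made and Si6-N3 has to be broken. As drawn, from left to right, this step is a 1,3-shift of a silyl group from nitrogen to oxygen.

Start with the left side. The reactant is a four-membered lactam. Its ring runs from N3 through a methylene carbon and a methine carbon to C7, and C7 closes it back onto N3. N3 is the amide nitrogen and bears a trimethylsilyl group through Si6, which gives N3 three neighbours: Si6, C7 and the methylene carbon. C7 is the carbonyl carbon, with O1 as its only exocyclic partner, and O1 has no other neighbour. The methine carbon beside C7 is a stereocentre and carries a cyanomethyl group.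

Now the right side. The product is a silyl imidate with a four-membered ring. O1 has two neighbours there, C7 and Si6, and N3 has two, C7 and the methylene carbon. N3-C7 rises to a double bond, and C7-O1 drops to a single bond. On the left the double bond at C7 lies outside the ring; on the right it is part of the ring.

All energies are electronic energies in the gas phase; one set of geometries, optimised at B3LYP-D3(BJ)/def2-SVP, serves both levels; each reaction energy is taken between the reactant and the product, each at its lowest located minimum. The reaction energy of this step is 12.7 kcal/mol at B3LYP-D3(BJ)/def2-SVP, 10.8 kcal/mol at B3LYP-D3(BJ)/def2-TZVP: a shift of -1.9 kcal/mol. For this class (198 counted steps), the shift has a median of -1.7 kcal/mol, eight of ten from -2.3 kcal/mol to -1.5 kcal/mol; this step is among those counted and lies inside that span. With a further step of this class in hand, take 1.7 kcal/mol off its reaction energy at B3LYP-D3(BJ)/def2-SVP to estimate the one at B3LYP-D3(BJ)/def2-TZVP, usually to within 0.6 kcal/mol (how far that span reaches from its median); what the margin covers is the shift's spread among the counted steps, not the error of either level. Worked on this step, 12.7 kcal/mol less 1.7 kcal/mol makes 11.0 kcal/mol; the calculation at B3LYP-D3(BJ)/def2-TZVP has 10.8 kcal/mol; the two values lie 0.2 kcal/mol apart, inside the margin.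

How often such an estimate holds was counted on some computed cases of the class; for further cases it may hold less often.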